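I start with the reactant, `N/[C:4](O[CH:7]=[O:8])=[CH:3]\O`. C4 carries an amino group and the oxygen of a formate ester. C4 is double-bonded to C3. C3 carries a hydroxyl group and a hydrogen. On the other side of the ester oxygen sits C7, a formyl carbon with one hydrogen and a double bond to O8.

Now the product, `N[C@:4]12O[C@H:7]1[O:8][C@@H:3]2O`. I go through it bond by bond. C4-C7 forms. C3-O8 forms. C4-C3 drops to a single bond. C7-O8 drops to a single bond. That makes two new bonds and two double bonds given up, all in the same step.

What rings does the product hold? C4, the ester oxygen and C7 make a three-membered ring. C4, C7, O8 and C3 make a four-membered ring. The two rings share one edge, so the product is bicyclic. The amino group stays on C4 and the hydroxyl group stays on C3.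

At the saddle point the reacting atoms C4, C7, O8 and C3 form a ring of four atoms.

Now I need energies, and I fix the convention: what follows is electronic energy at B3LYP-D3(BJ)/def2-SVP in the gas phase wherever nothing else is named, with each barrier counted from the minimum at the reactant end of the path. The saddle point and the minima on both sides were optimised at that level. Every other level is a single point on those structures.

How high is the barrier at the geometry's own level? How much of it is the dispersion term? Where does the number go at the third level? And what does the product cost against the reactant?

I take the barrier across the levels: the barrier in electronic energy above the minimum at the reactant end of the path in the gas phase, always with the saddle point and the minima on both sides as optimised at B3LYP-D3(BJ)/def2-SVP, comes to 69.1 kcal/mol at B3LYP-D3(BJ)/def2-SVP, 69.4 kcal/mol at B3LYP/def2-SVP and 67.3 kcal/mol at M06-2X/def2-TZVP.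

I go on to the dispersion term by itself: at B3LYP-D3(BJ)/def2-SVP, in electronic energy, the D3(BJ) dispersion term moves the barrier, counted from the minimum at the reactant end of the path, by 0.3 kcal/mol, which counts as about the same.

Then the step to the third level: going from B3LYP-D3(BJ)/def2-SVP to M06-2X/def2-TZVP//B3LYP-D3(BJ)/def2-SVP, in electronic energy in the gas phase, lowers the barrier, counted from the minimum at the reactant end of the path, by 1.8 kcal/mol.

Now the other end of the path. At the geometry's own level the calculation finds a 37.9 kcal/mol reaction energy in electronic energy between the minima at the two ends of the path at B3LYP-D3(BJ)/def2-SVP in the gas phase.

With the dispersion term taken out, I get a 37.8 kcal/mol reaction energy in electronic energy between the minima at the two ends of the path at B3LYP/def2-SVP//B3LYP-D3(BJ)/def2-SVP in the gas phase.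

The third level returns a 31.0 kcal/mol reaction energy in electronic energy between the minima at the two ends of the path at M06-2X/def2-TZVP//B3LYP-D3(BJ)/def2-SVP in the gas phase.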